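A: First look: `C[NH:9][CH:6](C)[CH:1]=O>>C/[N:9]=[CH:6]/C.O=[CH2:1]`. The forecaster thought at once of a fragmentation in a single concerted motion.

B: What stands in the drawing?

A: N9 carries a methyl group and H9. It is bonded to C6, which carries a second methyl group and the aldehyde carbon C1. On the right stand two molecules, `C/C=N/C` and `C=O`.

B: Which bonds change?

A: C1-H9 forms, while N9-H9 and C6-C1 break, and C6-N9 rises to a double bond. H9 leaves nitrogen for the aldehyde carbon.

B: How did the forecaster judge the cost of that?

A: The forecaster reasoned that a strong C6-C1 bond and the N9-H9 bond would have to break in one motion. It argued that this would demand energy even in a concerted step.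

B: Did it see any help?

A: It expected the nitrogen lone pair to help. As H9 departed, nitrogen should push electron density into C6 and form the imine. The forecaster thought this would make the step cheaper than an all-carbon version of the same fragmentation. From that balance the forecaster guessed a value for the barrier.

B: And what did it picture for the saddle point?

A: The forecaster judged the step to be uphill. It reasoned that a carbon-carbon bond and a nitrogen-hydrogen bond would be traded for a carbon-hydrogen bond and a carbon-nitrogen pi bond. It argued that an uphill step would place the transition state late. It expected C6-C1 to be already long and C1-H9 to be already short at that point, and it guessed a length for each.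

B: Before any energy, what is being counted?

A: Unless something else is named, an energy here is an electronic energy at ωB97M-V/def2-TZVP on geometries from B3LYP-D3(BJ)/def2-SVP in the gas phase, and a barrier is counted from the minimum at the reactant end of the path.

B: How high is the climb, then?

A: The calculation arrives at a barrier of 82.6 kcal/mol in electronic energy above the minimum at the reactant end of the path at ωB97M-V/def2-TZVP//B3LYP-D3(BJ)/def2-SVP in the gas phase. The blind forecast of 46.0 kcal/mol for the barrier in electronic energy above the minimum at the reactant end of the path at ωB97M-V/def2-TZVP//B3LYP-D3(BJ)/def2-SVP in the gas phase came out 36.6 kcal/mol too low.

B: And the balance of the whole step?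

A: Across the step there is a reaction energy of 17.9 kcal/mol in electronic energy between the minima at the two ends of the path at ωB97M-V/def2-TZVP//B3LYP-D3(BJ)/def2-SVP in the gas phase.

B: Now the geometry, beginning with the new carbon-hydrogen bond.

A: The new bond ends up with C1-H9 at 1.12 Å at the product end of the path and has C1-H9 at 1.22 Å at the transition state on the way there. The forecast of 1.40 Å for C1-H9 came out 0.18 Å too long.

B: And the carbon-carbon bond that is cut?

A: Its path runs from C6-C1 at 1.52 Å at the reactant end of the path to C6-C1 at 1.64 Å at the transition state. The forecast of 2.10 Å for C6-C1 came out 0.46 Å too long.

B: That leaves the bond the hydrogen abandons.

A: Here the optimised structures give N9-H9 at 1.02 Å at the reactant end of the path and then N9-H9 at 1.69 Å at the transition state.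

B: What scale sets these bonds side by side?

A: By bond order is meant the Wiberg bond order in the IAO basis, by charge the IAO charge, at B3LYP-D3(BJ)/def2-SVP. On that scale the saddle structure has a C1-H9 bond order of 0.66 at the transition state, an N9-H9 bond order of 0.20 and a C6-C1 bond order of 0.76. Alongside these stands a C6-N9 bond order of 1.12.

B: What do the atoms at the two ends of the hydrogen's journey carry?

A: The nitrogen goes from -0.37 e on N9 at the reactant end of the path to -0.17 e on N9 at the transition state. The aldehyde carbon goes from 0.24 e on C1 at the reactant end of the path to 0.07 e on C1 at the transition state.

B: How far has each bond come?

A: C1-H9 stands at 72% of its change in bond order, and N9-H9 stands at 78% of its change in bond order. C6-C1 stands at 21% of its change in bond order. Along the path N9-H9 changes before C6-C1, and along the path C6-C1 lags behind C1-H9.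

B: And over all three?

A: On average the three forming and breaking bonds stand at 57% of their change in bond order at the transition state. The blind forecast that the transition state would be late does not hold: this is a central transition state.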